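Start with what sits on the reacting atoms of these two molecules: `Br[C:2]([CH:7]=[CH2:5])=[CH2:8].CC(C)(C)[C:6](c1ccccc1)=[S:3]>>CC(C)(C)[C@:6]1(c2ccccc2)[CH2:8][C:2](Br)=[CH:7][CH2:5][S:3]1`. As drawn, from left to right, this step is a hetero-Diels-Alder reaction of a diene with a thiocarbonyl compound. Where is the substituent on the diene? The diene `[CH2:5]=[CH:7][C:2](=[CH2:8])Br` carries bromine on C2, an inner carbon, and C2 stands right next to the methylene end C8. The other methylene end, C5, is joined to C7, and C7 bears one hydrogen. And the other molecule? In the thiocarbonyl compound `CC(C)(C)[C:6](=[S:3])c1ccccc1`, C6 carries a tert-butyl group and a phenyl group beside its double bond to S3.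

Which bonds have to change? You join the two ends of the diene to the two ends of the carbon-sulfur double bond, and the labels tell you which goes where. C8-C6 forms between two carbons. C5-S3 forms between carbon and sulfur. C6-S3 drops to a single bond. Inside the diene, C8-C2 drops to a single bond, C7-C5 drops to a single bond, and C2-C7 rises to a double bond.

What do you have at the end? The product `CC(C)(C)[C@:6]1(c2ccccc2)[CH2:8][C:2](Br)=[CH:7][CH2:5][S:3]1` is a six-membered ring of five carbons and one sulfur. Its C6 now bears the tert-butyl group, the phenyl group, C8 and S3, and it is drawn as a stereocentre with one configuration. Bromine now stands on a carbon of the new ring double bond.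

Geometries from B3LYP-D3(BJ)/def2-SVP; on them electronic energies in the gas phase, barriers from the separated molecules. This step's numbers are for its endo transition state, which lies above the exo one. This step's barrier is 15.7 kcal/mol at M06-2X/def2-TZVP and 15.8 kcal/mol at ωB97M-V/def2-TZVP: it moves by +0.1 kcal/mol. For that change the class's median is +0.6 kcal/mol over 148 steps computed alike; eight of ten lie between -0.5 kcal/mol and +1.2 kcal/mol; this step lies inside that span. The allowance is larger than the size of the class's median move, +0.6 kcal/mol, and carries more weight; for a next step of this class computed alike, add the class's median to its barrier at M06-2X/def2-TZVP and allow 1.1 kcal/mol either way for the barrier at ωB97M-V/def2-TZVP: eight of ten or more of the steps counted came within the allowance. On this step itself the barrier at M06-2X/def2-TZVP lies 0.1 kcal/mol from the one at ωB97M-V/def2-TZVP; the median added brings it to 16.3 kcal/mol, 0.5 kcal/mol away: within the allowance; on this step the median added makes the miss larger, not smaller. The 148 steps counted include this step.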